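Which bonds have to be made and which broken can be read from the atom labels of `C[C:5]#[C:9]C.C[Si](C)(C)C[S:6][OH:3]>>C[Si](C)(C)C[S@:6](/[C:9](C)=[CH:5]/C)=[O:3]`. The step drawn here, read from left to right, is a syn addition of a sulfenic acid to an alkyne over five centres, giving the vinyl sulfoxide. The reactant side holds two molecules. One is dimethylacetylene, an alkyne in which C5 and C9 are joined by the triple bond and each carries one methyl group. The other is the sulfenic acid: S6 is singly bonded to O3, O3 carries H3, and the remaining substituent on S6 is a methylene carbon attached to a silicon atom that bears three methyl groups. The product side holds one molecule, the vinyl sulfoxide. Two bonds are new on this side, C5-H3 and C9-S6, and O3-H3 is gone. C5-C9, a triple bond in the alkyne, is drawn as a double bond in the product. The link between S6 and O3, drawn single in the acid, is drawn double in the sulfoxide. C5 now bears its methyl group and the former H3, and C9 bears its methyl group and S6. S6 has three neighbours, O3, C9 and the methylene carbon, and is drawn as a stereocentre of one defined configuration. The energies are electronic, in the gas phase; each reaction energy is taken between the separate, relaxed molecules of the two sides; the geometries come from B3LYP-D3(BJ)/def2-SVP and stay the same at both levels. At B3LYP/def2-SVP this step's reaction energy is -15.5 kcal/mol; at B3LYP-D3(BJ)/def2-SVP it is -24.9 kcal/mol; that is a shift of -9.4 kcal/mol. Over 289 counted steps of this class, shifts run from -9.7 kcal/mol to -5.6 kcal/mol in eight cases of ten, with a median of -7.2 kcal/mol; among those counted, this step lies inside that span. Given a further step of the class, the class's rule gives that step's reaction energy at B3LYP-D3(BJ)/def2-SVP as the one at B3LYP/def2-SVP less 7.2 kcal/mol; 2.5 kcal/mol is the margin (how far that span reaches from its median); it is the shift's spread that the margin measures: how near either level comes to the true value is another matter. This step by the rule: -15.5 kcal/mol less 7.2 kcal/mol comes to -22.7 kcal/mol; the value computed at B3LYP-D3(BJ)/def2-SVP is -24.9 kcal/mol, a gap of 2.2 kcal/mol, inside the margin.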